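`COC(=O)CC[C:4](=[O:9])[CH2:5][SiH3:3]>>COC(=O)CC[C:4]([O:9][SiH3:3])=[CH2:5]`

`C1CC1C[C:4](=[O:9])[CH2:5][SiH3:3]>>C1CC1C[C:4]([O:9][SiH3:3])=[CH2:5]`

The pair shown is made of two reactions of a single class: from left to right as drawn, a 1,3-shift of a silyl group from carbon to oxygen each time.

Common core first: in both reactions the left-hand side is a ketone, with carbonyl carbon C4 double-bonded to O9 and single-bonded to the methylene carbon C5, and C5 carries the silyl group through its silicon, Si3. The right-hand side of both is a silyl enol ether, with C5 now a terminal methylene end and Si3 sitting on O9. Bond changes, same for both: Si3-O9 forms, and Si3-C5 breaks. C5-C4 rises to a double bond, and C4-O9 drops to a single bond.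

Now the one change. The remaining substituent on C4 starts with a methylene carbon in both reactions, and that carbon carries the changed group. In the (methoxycarbonyl)methyl member, this group is a (methoxycarbonyl)methyl group: a further methylene joined to the ester group. In the cyclopropyl member, it is a cyclopropyl ring. Note for later: the changed group is further off from the atoms whose bonds change, with that methylene carbon between it and C4, on the left-hand and right-hand sides alike.

Right-hand side less left-hand side, taken between the reactant and the product, each at its lowest located minimum: that is either member's reaction energy; lower means further towards the negative; at 1.0 kcal/mol or less apart, two reaction energies are too close to call; the structures of reactants and products were optimised once, at B3LYP-D3(BJ)/def2-SVP, and both levels use them; what is compared throughout is the electronic reaction energy in the gas phase.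

At B3LYP-D3(BJ)/def2-SVP the reaction energy of the (methoxycarbonyl)methyl member is -3.9 kcal/mol and that of the cyclopropyl member -5.2 kcal/mol, so that the cyclopropyl member lies 1.3 kcal/mol lower.

At ωB97M-V/def2-TZVP, -6.0 kcal/mol is computed as the reaction energy of the (methoxycarbonyl)methyl member, -7.4 kcal/mol as that of the cyclopropyl member; the two differ by 1.4 kcal/mol, with the cyclopropyl member the lower.

The cyclopropyl member's reaction energy less the (methoxycarbonyl)methyl member's equals the energy of an exchange on paper, in which the cyclopropyl member's reaction runs forwards and the (methoxycarbonyl)methyl member's backwards.

The (methoxycarbonyl)methyl member's reaction energy shifts by -2.1 kcal/mol between B3LYP-D3(BJ)/def2-SVP and ωB97M-V/def2-TZVP; the cyclopropyl member's shifts by -2.2 kcal/mol; the difference was -1.3 kcal/mol and becomes -1.4 kcal/mol: a change of 0.1 kcal/mol.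

Within the class (196 counted pairs from 185 reactions), a reaction energy shifts by 1.6 kcal/mol in the median, a difference by 0.6 kcal/mol (sizes only); eight in ten differences change by 1.2 kcal/mol at most; of 145 pairs with a lower member at B3LYP-D3(BJ)/def2-SVP, that member is still the lower at ωB97M-V/def2-TZVP in 129, the other one in none, and the call is too close in 16; this pair was itself counted.

If the pair is a new one of this class, the difference at ωB97M-V/def2-TZVP can be put equal to the one at B3LYP-D3(BJ)/def2-SVP, a rule that is off by 1.2 kcal/mol or less eight times out of ten; in 129 of the 145 ranked pairs the lower member stays the same; single reaction energies are shifted at least twice as much, 1.6 kcal/mol against 0.6 kcal/mol in the median; the accuracy of either level is not what these counts test.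

Carried over unchanged, this pair's difference would be off by 0.1 kcal/mol, within the 1.2 kcal/mol allowed; at B3LYP-D3(BJ)/def2-SVP as at ωB97M-V/def2-TZVP, the lower reaction energy belongs to the cyclopropyl member.

How often such an estimate holds was counted on some computed cases of the class; for further cases it may hold less often.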